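`FC(F)(F)O[C:9](/[CH:1]=[CH:7]/CCCC[CH:5]=[CH2:3])=[CH2:6]`

A trifluoromethoxy group, joined through its oxygen, sits directly on C9, one of the reacting carbons, and a chain of methylene groups sits on C7 and on C5: `FC(F)(F)O[C:9](/[CH:1]=[CH:7]/CCCC[CH:5]=[CH2:3])=[CH2:6]>>FC(F)(F)O[C:9]1=[CH:1][C@H:7]2CCCC[C@@H:5]2[CH2:3][CH2:6]1`. The step drawn here, read from left to right, is an intramolecular Diels-Alder reaction. The reactant is one open chain with three carbon-carbon double bonds. C6 is a methylene end, double-bonded to C9. C9 holds the trifluoromethoxy group and is singly bonded to C1. C1 is double-bonded to C7, and that double bond is drawn trans. These four carbons, C6, C9, C1 and C7, make up the diene. C1 and C7 each bear one hydrogen. From C7 a tether of four methylene groups runs to C5, and C5, which bears one hydrogen, is double-bonded to the methylene end C3. That terminal alkene is the partner of the diene within the same molecule. Two bonds form: C7-C5 joins the tethered end of the diene to the inner alkene carbon, and C6-C3 joins the two methylene ends. C1-C9 rises to a double bond. C7-C1, C9-C6 and C5-C3 each drops to a single bond. The product has two new six-membered rings sharing the C7-C5 bond: one of C9, C1, C7, C5, C3 and C6, the other of C7, C5 and the four tether methylenes. C9 is now a ring alkene carbon bearing the trifluoromethoxy group, C7 and C5 are drawn as stereocentres with one hydrogen each, and C3 and C6 are ring methylenes. The geometries come from B3LYP-D3(BJ)/def2-SVP; the barriers, electronic energies in the gas phase, count from the reactant at its lowest located minimum. This step's barrier reads 19.4 kcal/mol at B3LYP-D3(BJ)/def2-SVP and 25.9 kcal/mol at ωB97M-V/def2-TZVP, a move by +6.5 kcal/mol. Its class, 329 steps computed alike, has a median of +5.0 kcal/mol for that change, with eight of ten from +4.1 kcal/mol to +6.1 kcal/mol: this step lies over the upper end of that span. For a next step of this class computed alike: add the class's median to the barrier at B3LYP-D3(BJ)/def2-SVP and allow for 1.1 kcal/mol: so near the sum came to the barrier at ωB97M-V/def2-TZVP in eight of ten or more of these steps. On this step itself 19.4 kcal/mol with the median added gives 24.4 kcal/mol, 1.5 kcal/mol from the 25.9 kcal/mol at ωB97M-V/def2-TZVP: outside that allowance.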